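The forecaster saw only the two drawn molecules, the list of bonds that change, and the level and medium of the calculation; no energy, no length and no bond order was in view. Of the two molecules, partner A is `N#C[C:9]#[N+:5][O-:7]`, which bears N5, O7 and C9, and partner B is `O=C1CCC[CH:3]=[C:4]1Cl`, which bears C3 and C4. In partner A the atoms C9, N5 and O7 stand in a row, with a formal positive charge on N5, a formal negative charge on O7 and a cyano group on C9. In partner B the atoms C3 and C4 are joined by the double bond of a six-membered ring; C4 bears chlorine and is bonded to the carbonyl carbon, while C3 bears a hydrogen. The product `N#C[C:9]1=[N:5][O:7][C@H:3]2CCCC(=O)[C@@:4]12Cl` shows what has to happen. C9-C4 forms and O7-C3 forms, C9-N5 drops to a double bond, and C4-C3 drops to a single bond. The reacting atoms make up a ring of five atoms, and the new heterocycle is fused to the ketone ring along C3 and C4.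

The forecaster reasoned that the cyano group draws electron density out of partner A and that the carbonyl group and the chlorine do the same to the double bond of partner B. Two partners of this kind were thought to be a mismatched pair, so the barrier was expected to lie somewhat above that of a plain alkene. The forecaster assumed that bending a small linear molecule would cost little, so that the barrier should stay moderate. On the lengths, the forecaster argued that the carbon-carbon contact involves the more polarizable partner and should be the shorter of the two. The oxygen-carbon contact was expected to be somewhat longer, since the forecaster mistakenly judged C3 to be less activated toward the oxygen; as the beta carbon of an enone, C3 is in fact the electrophilic end of the double bond. Both distances were expected to be long. The forecaster thought that the conversion of two pi bonds into sigma bonds should release much energy, so that the saddle point should come early on the path.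

The geometry of the saddle point comes before any energy. The optimised structure has C9-C4 measuring 2.22 Å at the transition state, against C9-C4 measuring 1.52 Å at the product end of the path. For this carbon-carbon contact, the blind forecast of 2.20 Å for C9-C4 at the transition state is 0.02 Å shorter than the calculated value and counts as a hit. The second contact is O7-C3 measuring 2.23 Å, against O7-C3 measuring 1.46 Å at the product end of the path. The blind forecast of 2.30 Å for O7-C3 at the transition state is 0.07 Å longer than the calculated value and counts as a hit. The vibration that carries the system over the saddle point has a single imaginary frequency of 432i cm-1.

The height of the saddle point needs a convention: barriers are counted from the complex of the two partners; unless something else is named they are given in electronic energy, in the gas phase, at ωB97M-V/def2-TZVP//B3LYP-D3(BJ)/def2-SVP. A decomposition counted from the separated molecules looks at each partner in turn: the 22.7 kcal/mol of electronic energy to distort partner A, the 5.6 kcal/mol of electronic energy to distort partner B and the electronic interaction energy of -17.6 kcal/mol between them add up to the barrier of 10.7 kcal/mol in electronic energy above the separated molecules at B3LYP-D3(BJ)/def2-SVP in the gas phase. Between the two costs of bending, the electronic distortion energy of partner A at B3LYP-D3(BJ)/def2-SVP in the gas phase, 22.7 kcal/mol, is larger than that of partner B, 5.6 kcal/mol. At this level, bending the linear partner A costs more than the forecaster assumed. The path ends with a -38.8 kcal/mol reaction energy in electronic energy between the minima at the two ends of the path at ωB97M-V/def2-TZVP//B3LYP-D3(BJ)/def2-SVP in the gas phase. From the complex, the calculation finds a barrier in electronic energy above the complex of the two partners at ωB97M-V/def2-TZVP//B3LYP-D3(BJ)/def2-SVP in the gas phase that comes to 20.3 kcal/mol. Against this value, the blind forecast of 14.0 kcal/mol for the barrier in electronic energy above the complex of the two partners at ωB97M-V/def2-TZVP//B3LYP-D3(BJ)/def2-SVP in the gas phase lies 6.3 kcal/mol under the calculated value.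

What remains is the place of the saddle point on the path, which is read from bond orders; the charges are IAO charges and the bond orders are of Wiberg's kind, in the IAO basis, at B3LYP-D3(BJ)/def2-SVP. The two contacts appear as C9-C4 with a bond order of 0.28 at the transition state and O7-C3 with a bond order of 0.25. The bonds within the partners appear as C9-N5 with a bond order of 1.99, C4-C3 with a bond order of 1.50 and N5-O7 with a bond order of 1.44. In terms of progress, on average the two forming bonds stand at 28% of their change in bond order. As to the position, the blind forecast that the transition state would be early holds: this is an early transition state.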